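The bonds to be broken in `C[C@H:9]1[CH:8]=[C:5](F)[CH2:1][O:7][C:4]1=O>>C/[CH:9]=[CH:8]\[C:5](F)=[CH2:1].O=[C:4]=[O:7]` are C9-C4 and C1-O7, and the bonds to be made are double bonds between atoms that are already neighbours: C9-C8, C5-C1 and O7-C4. As drawn, from left to right, this step is a retro-hetero-Diels-Alder loss of carbon dioxide from a 3,6-dihydro-2-pyranone to a diene.

The reactant `C[C@H:9]1[CH:8]=[C:5](F)[CH2:1][O:7][C:4]1=O` has a six-membered ring of five carbons and one oxygen, which runs C9, C8, C5, C1, O7, C4 and back to C9. C4 is the carbonyl carbon of a cyclic ester: it carries an oxygen outside the ring by a double bond and is singly bonded to the ring oxygen O7 and to C9. C9 is the stereocentre of the ring; it bears a methyl group and a hydrogen. C8 bears one hydrogen and is double-bonded to C5, and C5 bears the fluorine. C1 is a methylene group, bonded to C5 and O7. The two bonds that break both belong to the ring, and they stand on either side of the pair O7 and C4. C9-C4 breaks and separates the carbonyl carbon from the carbon bearing the methyl group. C1-O7 breaks and separates the ring oxygen from the methylene carbon. O7-C4 rises to a double bond. C9-C8 and C5-C1 each rise to a double bond, and C8-C5 drops to a single bond.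

The products hold no ring. In `O=[C:4]=[O:7]`, C4 bears two doubly bonded oxygens. The open-chain diene `[CH2:1]=[C:5](F)/[CH:8]=[CH:9]\C` has new double bonds at C9-C8 and C5-C1, with the fluorine on C5 and a terminal methylene at C1, and its C9-C8 double bond is drawn cis, with the methyl group and C5 on the same side.

B3LYP-D3(BJ)/def2-SVP, gas phase, for energies, geometries and harmonic frequencies alike; in this class one molecule passes through the saddle point, and both barriers count from the reactant at its lowest located minimum. Zero-point energy is what a molecule's vibrations keep at absolute zero; a barrier takes in its change from starting point to saddle point. This reaction's barrier: 46.5 kcal/mol in electronic energy, 43.8 kcal/mol with zero-point energy; the correction is -2.7 kcal/mol. 491 reactions counted for the class: a median correction of -2.5 kcal/mol, four in five between -2.8 kcal/mol and -2.1 kcal/mol. Among these reactions a correction of -2.5 kcal/mol brought the electronic barrier to the one with zero-point energy, within a margin of 0.4 kcal/mol, in at least four cases in five. Here: 44.0 kcal/mol with the median correction, 43.8 kcal/mol by the calculation: 0.2 kcal/mol apart, inside the margin.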